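The reaction as drawn, `COC(=O)[C@:2]12C[C@@H](c3nccs3)[C@H:6]([CH:3]=[CH:5]1)[O:9][C:4]2=O>>COC(=O)[C:2]1=[CH:5][CH:3]=[CH:6][C@H](c2nccs2)C1.O=[C:4]=[O:9]`, carries its groups on and next to the reacting atoms. The step drawn here, read from left to right, is a retro-Diels-Alder loss of carbon dioxide from the bicyclic adduct of a 2-pyrone and an alkene.

What sits at the two bridgeheads? C2 is a quaternary carbon: it bears the methyl ester group and is bonded to C4, C5 and a methylene carbon. C6 bears one hydrogen and is bonded to O9, C3 and a methine carbon. That methine carbon carries the thiazolyl group and is joined to the methylene carbon.

What links the bridgeheads? Three bridges of two atoms each join C2 and C6. One is the lactone bridge of C4 and O9, in which C4 also carries a carbonyl oxygen. One is the alkene bridge, with C5-C3 drawn as a double bond. The third is the saturated bridge of the methylene and methine carbons. Every ring of the bicycle is six-membered.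

Which bonds change? Two bonds break, C2-C4 and C6-O9, and the lactone bridge leaves as carbon dioxide, in which O9-C4 rises to a double bond. C5-C3 drops to a single bond.

What is new in the carbon ring? C2-C5 rises to a double bond, and C3-C6 rises to a double bond. The product is a six-membered carbon ring with these two new double bonds, and C2 now bears the ester group on an alkene carbon.

Gas phase, electronic energies, barriers from the reactant at its lowest located minimum; the geometries come from B3LYP-D3(BJ)/def2-SVP.

The barrier of this step: 30.9 kcal/mol at B3LYP/def2-SVP; 30.5 kcal/mol at B3LYP-D3(BJ)/def2-SVP; the move, -0.4 kcal/mol. Over 244 steps of the class, computed alike, that change has a median of -0.3 kcal/mol; its middle eight tenths run from -0.7 kcal/mol to +0.2 kcal/mol: this step lies inside that span. A small median move, -0.3 kcal/mol: the allowance is what to mind; for a next step computed alike expect the barrier at B3LYP-D3(BJ)/def2-SVP within 0.5 kcal/mol of its barrier at B3LYP/def2-SVP plus the class's median: it held in eight of ten or more of these steps. On this step itself the barrier at B3LYP/def2-SVP lies 0.4 kcal/mol from the one at B3LYP-D3(BJ)/def2-SVP; the median added brings it to 30.6 kcal/mol, 0.1 kcal/mol away: within the allowance. This step is itself among the 244 steps counted. With the geometries unchanged, a better level, ωB97M-V/def2-TZVP, gives this step a barrier of 37.8 kcal/mol.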